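Let us start with what stands on the board. The diene `Br[c:6]1[cH:1][cH:2]o[cH:5]1` is a five-membered ring with one oxygen; C2 and C5 are the two carbons next to that oxygen, and the bromine sits on C6, the neighbour of C5. The other partner, `O=C1[CH:9]=[CH:3]C(=O)C(F)=C1`, is a six-membered ring with two carbonyl groups and two carbon-carbon double bonds. One of these carries the fluorine; the other, C9-C3, carries only hydrogens, and each of its carbons is bonded to a carbonyl carbon. As drawn, C2-C9 forms and C5-C3 forms. C2-C1 drops to a single bond, C6-C5 drops to a single bond, C9-C3 drops to a single bond, and C1-C6 rises to a double bond that keeps the bromine. At the saddle point the reacting atoms form a ring of six, and the approach is endo.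

How high would we put this without a computer? The forecaster reasoned that the oxygen ring gives up its cyclic stabilization on the way and should therefore be a reluctant diene. It thought that the bromine would take some density from the diene and make it slightly slower to react. The forecaster judged the quinone to be strongly activated by its two carbonyl groups, and it thought that the fluorine would help further. For the reaction energy, the forecaster argued that the lost stabilization and the lost conjugation of the quinone should leave only a slim balance on the side of the adduct.

Now we need a convention: unless something else is named, an energy here is an electronic energy at ωB97M-V/def2-TZVP on geometries from B3LYP-D3(BJ)/def2-SVP in the gas phase, and a barrier is counted from the separated molecules. For this saddle point the calculation gives a barrier in electronic energy above the separated molecules at ωB97M-V/def2-TZVP//B3LYP-D3(BJ)/def2-SVP in the gas phase that comes to 12.9 kcal/mol. The blind forecast of 21.0 kcal/mol for the barrier in electronic energy above the separated molecules at ωB97M-V/def2-TZVP//B3LYP-D3(BJ)/def2-SVP in the gas phase was 8.1 kcal/mol too high. On the side of the adduct we find a reaction energy in electronic energy between the separate, relaxed molecules of the two sides at ωB97M-V/def2-TZVP//B3LYP-D3(BJ)/def2-SVP in the gas phase that comes to -14.8 kcal/mol. As to that balance, the blind forecast of -7.0 kcal/mol for the reaction energy in electronic energy between the separate, relaxed molecules of the two sides at ωB97M-V/def2-TZVP//B3LYP-D3(BJ)/def2-SVP in the gas phase was 7.8 kcal/mol too high.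

The same saddle point can be quoted in other kinds of energy, so we walk through them one by one. With the vibrations in their ground states, going from electronic energy to electronic energy with zero-point energy at B3LYP-D3(BJ)/def2-SVP in the gas phase raises the barrier, counted from the separated molecules, by 1.1 kcal/mol. The enthalpy of activation is the difference in heat content between the saddle point and the starting molecules, thermal energy included. Here going from electronic energy to enthalpy at B3LYP-D3(BJ)/def2-SVP in the gas phase moves the barrier, counted from the separated molecules, by 0.6 kcal/mol, which counts as about the same. The next step is the free energy, where we have a barrier in free energy (harmonic, 1 atm) above the separated molecules at ωB97M-V/def2-TZVP//B3LYP-D3(BJ)/def2-SVP in the gas phase that comes to 27.7 kcal/mol. Treating the low modes after Grimme leaves us with a barrier in free energy (low modes after Grimme, 1 atm) above the separated molecules at ωB97M-V/def2-TZVP//B3LYP-D3(BJ)/def2-SVP in the gas phase that comes to 28.4 kcal/mol. Changing the standard state of the harmonic value, we write down a barrier in free energy (harmonic, 1 M) above the separated molecules at ωB97M-V/def2-TZVP//B3LYP-D3(BJ)/def2-SVP in the gas phase that comes to 25.8 kcal/mol.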